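A: The forecaster had the drawn structures, the list of bonds that change, and the level and medium of the calculation. It had no computed number at all. The reactant is `C[C@H:5]([CH:9]=O)[C@@H:7](C)[NH2:6]`, and the products are `C/[CH:5]=[CH:7]\C` and `O=[CH:9][NH2:6]`.

B: Read me the bonds off the drawings.

A: The formyl carbon C9 hangs on C5 in the reactant and on N6 in the product. N6-C9 forms. C5-C9 breaks, and C7-N6 breaks. C5 and C7 are neighbours, joined by a single bond in the reactant and by a double bond in the butene. The reacting atoms C5, C9, N6 and C7 make a ring of four.

B: How did the forecaster reason toward a barrier?

A: The forecaster judged a four-centre exchange of this kind to be electronically unfavourable. It reasoned that the lone pair on the nitrogen could attack the carbonyl carbon, and that the carbonyl oxygen could take up negative charge. It thought the two methyl groups would help the emerging alkene and any positive character on C7. The forecaster concluded that the new amide bond and the new pi bond would pay back only part of the cost of poor overlap in the small ring, so the barrier should be high.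

B: And the geometry?

A: The forecaster expected the nitrogen to be bonding strongly to C9 already. It expected the bond from C5 to C9 to be stretched beyond a normal single bond. The forecaster reasoned that making and breaking would each have come to about the middle of their change, so it guessed a central transition state.

B: Then the saddle point itself. What are the distances in the ring?

A: The calculation gives N6-C9 at 1.55 Å and C5-C9 at 1.82 Å and C7-N6 at 2.03 Å at the transition state.

B: Distances say only so much. What do the bond orders mean here?

A: A word on definitions: the bond orders are of Wiberg's kind, in the IAO basis and the charges are IAO charges, at B3LYP-D3(BJ)/def2-SVP on the data set's geometries. With that, the calculation gives a bond order of 0.83 for N6-C9 at the transition state and a bond order of 0.57 for C5-C9. Of the two breaking bonds, the bond order of C7-N6 at the transition state, 0.41, is smaller than that of C5-C9, 0.57. The backbone shows a bond order of 1.23 for C7-C5 at the transition state.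

B: How far has each bond come, as a share of its own change?

A: By the calculation, N6-C9 has made 67% of its change in bond order, C5-C9 has made 42% of its change in bond order, and C7-N6 has made 60% of its change in bond order. Set against the new bond, at the transition state, C5-C9 is less advanced than N6-C9. As an average, the three forming and breaking bonds have made 56% of their change in bond order on average at the transition state, and the calculation gives a synchronicity of 0.87 at the transition state.

B: Where does the charge sit in the ring?

A: The calculation puts a charge of 0.28 e on C9 at the transition state and a charge of -0.48 e on N6. The two backbone carbons carry a charge of -0.21 e on C5 and a charge of 0.05 e on C7.

B: Now the energies. Under what convention?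

A: For the energies, what follows is electronic energy at B3LYP-D3/TZVP in the gas phase wherever nothing else is named, with each barrier counted from the reactant as the data set optimised it on its own. The energies are the RGD1 data set's own, at B3LYP-D3/TZVP; the set assigned the saddle point to this reaction with a trained classifier and reports no path followed from it at a DFT level; bond orders and charges are ours, at B3LYP-D3(BJ)/def2-SVP on the data set's geometries. The calculation gives a barrier of 55.0 kcal/mol in electronic energy at B3LYP-D3/TZVP in the gas phase (above the reactant as the data set optimised it on its own).

B: And the balance between the two sides?

A: The calculation gives a reaction energy of 1.4 kcal/mol in electronic energy at B3LYP-D3/TZVP in the gas phase (between the molecules of the two sides, each as the data set optimised it on its own). For the back reaction it gives a reverse barrier of 53.7 kcal/mol in electronic energy at B3LYP-D3/TZVP in the gas phase (above the separate products, each as the data set optimised it on its own).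

B: Then the guesses, one at a time. The height?

A: On the height, the blind forecast of 52.0 kcal/mol for the barrier in electronic energy at B3LYP-D3/TZVP in the gas phase (above the reactant as the data set optimised it on its own) came out 3.0 kcal/mol too low.

B: The new bond to nitrogen?

A: On that distance, the blind forecast of 1.80 Å for N6-C9 at the transition state came out 0.25 Å too long.

B: The bond that lets the formyl carbon go?

A: There, the forecast of 2.05 Å for C5-C9 came out 0.23 Å too long.

B: And the position of the saddle point?

A: On the position, the blind forecast that the transition state would be central holds: the saddle point is central.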